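Start with the dipole, `Cl[C:1]#[N+:6][N-:2]c1ccccc1`. C1, N6 and N2 form a chain of three atoms, with C1 and N2 at its ends. C1 carries a chlorine atom and N2 carries a phenyl ring. N6 bears the formal positive charge and N2 the formal negative charge. The partner is the alkyne `N#Cc1cccc([C:7]#[CH:3])c1`. Its triple bond joins C7 to C3. C7 carries a benzene ring with a cyano group at the meta position, and C3 carries a hydrogen atom.

What can these two molecules make of each other? Each end of the chain can bond to one end of the alkyne, and the ends can be paired in two ways. Each pairing closes a ring of five atoms.

One pairing goes by the name substituted carbon at nitrogen: `Cl[C:1]#[N+:6][N-:2]c1ccccc1.N#Cc1cccc([C:7]#[CH:3])c1>>N#Cc1cccc(-[c:7]2[n:2](-c3ccccc3)[n:6][c:1](Cl)[cH:3]2)c1`. Here C1-C3 forms and N2-C7 forms. The carbon with the aryl ring ends up bonded to the nitrogen with the phenyl ring, and the carbon with the hydrogen atom ends up bonded to the carbon with the chlorine atom.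

The other pairing goes by the name substituted carbon at carbon: `Cl[C:1]#[N+:6][N-:2]c1ccccc1.N#Cc1cccc([C:7]#[CH:3])c1>>N#Cc1cccc(-[c:7]2[c:1](Cl)[n:6][n:2](-c3ccccc3)[cH:3]2)c1`. Here C1-C7 forms and N2-C3 forms. The carbon with the aryl ring is now bonded to the carbon with the chlorine atom, and the carbon with the hydrogen atom is bonded to the nitrogen with the phenyl ring. The molecules and the reacting atoms are the same on both paths, and the two differ in the orientation of the alkyne alone.

What could one guess from the drawn structures? The forecaster reasoned that the filled orbital of the dipole would be concentrated on C1. It reasoned that the cyano-bearing ring would make the alkyne electron-poor, and that the empty orbital of the alkyne would have its larger lobe on C3. The forecaster reasoned that large lobe should meet large lobe, and that this would pair C1 with C3 and N2 with C7. The forecaster argued that the other orientation would bring the aryl ring of the alkyne near the chlorine. The forecaster expected that the substituted carbon at nitrogen path would have the clearly lower barrier.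

For all energies from here on, read every energy as electronic energy at ωB97M-V/def2-TZVP on geometries from B3LYP-D3(BJ)/def2-SVP in the gas phase unless the sentence names something else, and every barrier as measured from the separated molecules. On the orientation, the blind forecast that the substituted carbon at nitrogen path would have the lower barrier holds: the barrier in electronic energy above the separated molecules at ωB97M-V/def2-TZVP//B3LYP-D3(BJ)/def2-SVP in the gas phase on the substituted carbon at carbon path, 4.8 kcal/mol, is higher than that on the substituted carbon at nitrogen path, 1.4 kcal/mol. The blind forecast of 3.0 kcal/mol for the gap by which the substituted carbon at nitrogen path would lie below the other, both barriers taken in electronic energy above the separated molecules at ωB97M-V/def2-TZVP//B3LYP-D3(BJ)/def2-SVP in the gas phase, came out 0.4 kcal/mol too small, which counts as a hit.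

What do the two saddle points look like? On each path the reacting atoms form a ring of five atoms. Bond orders are Wiberg bond orders in the IAO basis, at B3LYP-D3(BJ)/def2-SVP. The optimised structure of one saddle point shows lengths of 2.30 Å for C1-C3 and 2.81 Å for N2-C7 at the transition state of the substituted carbon at nitrogen path. C1-C3 has made 16% of its change in bond order, and N2-C7 has made 7% of its change in bond order.

The other saddle point has lengths of 2.38 Å for C1-C7 and 2.42 Å for N2-C3 at the transition state of the substituted carbon at carbon path. C1-C7 has made 15% of its change in bond order, and N2-C3 has made 14% of its change in bond order. Compared with each other, C1-C7 and N2-C3 are about equally far along at the transition state of the substituted carbon at carbon path.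

Where do the two saddle points stand on the way from the separated molecules to the products? In the calculation, the transition state is early in both paths.

How wide is the gap between the barriers? The barrier in electronic energy above the separated molecules at ωB97M-V/def2-TZVP//B3LYP-D3(BJ)/def2-SVP in the gas phase of the substituted carbon at nitrogen path lies 3.4 kcal/mol below that of the substituted carbon at carbon path. With that gap in hand, the substituted carbon at nitrogen path is favoured over the substituted carbon at carbon path, of the paths computed.

And the two products, once the rings are closed? The reaction energy in electronic energy between the separate, relaxed molecules of the two sides at ωB97M-V/def2-TZVP//B3LYP-D3(BJ)/def2-SVP in the gas phase on the substituted carbon at carbon path, -116.6 kcal/mol, and that on the substituted carbon at nitrogen path, -116.2 kcal/mol, are about the same.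

The same two saddle points can be read with the method that optimised them: the barrier in electronic energy above the separated molecules at B3LYP-D3(BJ)/def2-SVP in the gas phase on the substituted carbon at carbon path, 1.1 kcal/mol, is higher than that on the substituted carbon at nitrogen path, -4.5 kcal/mol.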